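The forecaster thought first about which molecule would take the attack.

The reaction as drawn is `O=[C:9]=[CH2:7].COC[C:6]#[CH:4]>>COC[C:6]1=[CH:4][C:9](=O)[CH2:7]1`. As drawn, from left to right, this step is a [2+2] cycloaddition of a ketene with an alkyne to a cyclobutenone. Partner A is `[CH2:7]=[C:9]=O`, which bears C7 and C9, and partner B is `[CH:4]#[C:6]COC`, which bears C4 and C6. C7 is the methylene end of the ketene and C9 is its central carbon, which carries the oxygen. C4 is the terminal alkyne carbon and C6 is the internal one, which bears the methoxymethyl group. Two bonds form: C7-C6 and C9-C4. The ring of the product has four carbon atoms.

The forecaster reasoned that partner A would be the electrophile, with C9 as the site of attack. It reasoned that the exposed terminal carbon C4 of partner B would be the atom to attack C9. The forecaster assumed that C9-C4 would form first, and that C7-C6 would lag while partner A twisted to engage. It guessed a distance for each bond at the transition state, with C9-C4 the shorter of the two. The forecaster concluded that one bond largely made and another barely begun would give a transition state central in overall progress.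

The forecaster thought that alkynes would be poorer partners for a ketene than alkenes because their pi bonds would be tighter. Tightening two fragments into one ring should also carry an entropic cost. The forecaster inferred a figure for the barrier above the weakly bound complex from these two costs.

Where do the two pairs of carbons stand at the saddle point? For the methylene carbon of the ketene and the internal alkyne carbon, the optimised structure has C7-C6 at 2.54 Å at the transition state. The forecast of 2.55 Å for C7-C6 came out 0.01 Å too long, which counts as a hit. The remaining pair, the central ketene carbon and the terminal alkyne carbon, comes in at C9-C4 at 1.64 Å. The forecast of 1.85 Å for C9-C4 came out 0.21 Å too long. The finished ring has C7-C6 at 1.53 Å at the product end of the path and C9-C4 at 1.49 Å.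

For what comes next, bond orders are Wiberg bond orders in the IAO basis, at B3LYP-D3(BJ)/def2-SVP. How far has each bond come? The saddle point carries a C7-C6 bond order of 0.29 at the transition state and a C9-C4 bond order of 0.70. The bonds inside the two partners stand at a C7-C9 bond order of 1.42 and a C4-C6 bond order of 2.15. C7-C6 has made 29% of its change in bond order, and C9-C4 has made 67% of its change in bond order. The two forming bonds have made 48% of their change in bond order on average. The blind forecast that the transition state would be central holds: the transition state is central. Along the path C7-C6 lags behind C9-C4, and the path runs in one stage.

The energies come next, and their convention is this: barriers are counted from the complex of the two partners; unless something else is named they are given in free energy (low modes after Grimme, 1 M), in the gas phase, at ωB97M-V/def2-TZVP//B3LYP-D3(BJ)/def2-SVP.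

What do the frontier orbitals of the two partners look like? Partner A has the HOMO of partner A at -6.7 eV at B3LYP-D3(BJ)/def2-SVP and the LUMO of partner A at -1.1 eV at B3LYP-D3(BJ)/def2-SVP. Partner B has the HOMO of partner B at -7.4 eV at B3LYP-D3(BJ)/def2-SVP and the LUMO of partner B at 0.6 eV at B3LYP-D3(BJ)/def2-SVP. Across the pair, the gap from the HOMO of partner A to the LUMO of partner B at B3LYP-D3(BJ)/def2-SVP, 7.3 eV, is larger than the gap from the HOMO of partner B to the LUMO of partner A at B3LYP-D3(BJ)/def2-SVP, 6.2 eV.

What does reaching the saddle point cost each molecule? The electronic distortion energy of partner B at B3LYP-D3(BJ)/def2-SVP in the gas phase, 12.0 kcal/mol, is smaller than that of partner A, 32.2 kcal/mol. Set beside these stands an electronic interaction energy of -22.2 kcal/mol between the two distorted partners at the transition state at B3LYP-D3(BJ)/def2-SVP in the gas phase.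

And the step as a whole? The calculation assigns it a -30.4 kcal/mol reaction energy in free energy (low modes after Grimme, 1 M) between the minima at the two ends of the path at ωB97M-V/def2-TZVP//B3LYP-D3(BJ)/def2-SVP in the gas phase.

How high is the climb? A first figure for it is a 22.1 kcal/mol barrier in electronic energy above the separated molecules at B3LYP-D3(BJ)/def2-SVP in the gas phase. The figure that answers the question is a 35.6 kcal/mol barrier in free energy (low modes after Grimme, 1 M) above the complex of the two partners at ωB97M-V/def2-TZVP//B3LYP-D3(BJ)/def2-SVP in the gas phase. The blind forecast of 33.0 kcal/mol for the barrier in free energy (low modes after Grimme, 1 M) above the complex of the two partners at ωB97M-V/def2-TZVP//B3LYP-D3(BJ)/def2-SVP in the gas phase came out 2.6 kcal/mol too low.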